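`O=[C:9](O)[OH:2].C/[CH:5]=[C:3](\C)N`

Which bonds between C3, C5, C9 and O2 have to be made and broken in `O=[C:9](O)[OH:2].C/[CH:5]=[C:3](\C)N>>C[C@@H:5]([C:9](=O)O)[C@@:3](C)(N)[OH:2]`, and what barrier does this step have in two kinds of calculation? Sorted by what happens to the bonds, this step stands with steps that start from two molecules, from a public data set, recomputed alike, in which likewise a carbon-carbon bond forms, a carbon-oxygen bond forms, a carbon-oxygen bond breaks and a carbon-carbon double bond becomes a single bond. For the class it counts which bonds change and which of them share an atom, nothing else in the molecules; no member has more than 10 non-hydrogen atoms. C5-C9 and C3-O2 have to form, C9-O2 has to break, and C3-C5 drops to a single bond. One molecule is carbonic acid: C9 carries a doubly bonded oxygen and two hydroxyl groups, and O2 is the oxygen of one of these hydroxyl groups. The other is an enamine: C3 and C5 share the double bond, C3 bears a methyl group and an amino group, and C5 bears a methyl group and one hydrogen. Neither molecule carries a formal charge, and neither holds a ring. The two molecules join into one product, and at the saddle point C3, C5, C9 and O2 form a ring of four atoms. What is new in the product is a carboxylic acid group on C5, whose carbon is C9, and a hydroxyl group on C3, whose oxygen is O2. C3 now bears that hydroxyl group beside an amino group, a methyl group and C5, and both C3 and C5 are drawn as stereocentres.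

On geometries from B3LYP-D3(BJ)/def2-SVP throughout: electronic energies in the gas phase, with barriers from the separated molecules. From M06-2X/def2-TZVP to ωB97M-V/def2-TZVP this step's barrier goes from 32.3 kcal/mol to 28.8 kcal/mol: by -3.5 kcal/mol. Over 179 steps of the class, computed alike, that change has a median of -2.8 kcal/mol; its middle eight tenths run from -4.1 kcal/mol to -1.7 kcal/mol: this step lies inside that span. For a next step of this class computed alike, add the class's median to its barrier at M06-2X/def2-TZVP and allow 1.3 kcal/mol either way for the barrier at ωB97M-V/def2-TZVP: in the class itself that held for eight of ten or more of the steps. This step's own barriers, 32.3 kcal/mol at M06-2X/def2-TZVP and 28.8 kcal/mol at ωB97M-V/def2-TZVP, differ by 3.5 kcal/mol; with the median added the sum reads 29.5 kcal/mol and misses by 0.7 kcal/mol: within the allowance. The 179 steps counted include this step.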